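`COC(=O)C[C@:4]1(C)[CH2:7][O:1][C:6]1=O`

Note to self on the lactone fragmentation. C4 is a quaternary carbon: it carries a methyl group and a methylene that bears the methyl ester, and inside the ring it is bonded to the carbonyl carbon C6 and to the ring methylene C7. C6 carries the carbonyl oxygen outside the ring and is bonded to the ring oxygen O1. O1 links C6 to C7, and C7 has only its two hydrogens besides its ring bonds. C4, C7, O1 and C6 make up a four-membered ring, so the starting material is a beta-lactone, with the ester side chain outside the ring. C4 is a stereocentre as drawn.

The step as drawn: `COC(=O)C[C@:4]1(C)[CH2:7][O:1][C:6]1=O>>COC(=O)C[C:4](C)=[C:6]=O.[CH2:7]=[O:1]`

Two molecules stand on the right. One is the ketene `COC(=O)C[C:4](C)=[C:6]=O`, which holds C4 and C6 along with the methyl group, the ester side chain and the carbonyl oxygen. The other is formaldehyde `[CH2:7]=[O:1]`, made of C7, O1 and the two hydrogens on C7. Two bonds of the ring break: C4-C7 breaks and O1-C6 breaks. The other two ring bonds remain. C4-C6 rises to a double bond, and with the carbonyl group on C6 this gives the ketene its two adjacent double bonds. C7-O1 rises to a double bond, the carbonyl group of formaldehyde. No bond forms between atoms that were unbonded: each pair of atoms joined on the right is already joined on the left. The methyl group, the side chain and the ester group have no bond on the list of changes. C4 has three neighbours in the ketene and is no stereocentre there.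

Each number in a solvent rests on single points at the gas-phase geometries, in electronic energy at B3LYP-D3(BJ)/def2-SVP, and is set against the gas phase; the barrier is counted from the minimum at the reactant end of the path; up to 0.5 kcal/mol counts as about the same. The calculation finds a barrier of 60.4 kcal/mol in the gas phase. In the conductor-like model acetonitrile raises the barrier by 0.9 kcal/mol and toluene raises it by 0.5 kcal/mol: the second counts as about the same as in the gas phase. In SMD acetonitrile raises the barrier by 1.6 kcal/mol and toluene raises it by 0.9 kcal/mol. The two continuum models part most for acetonitrile: SMD gives a barrier 0.7 kcal/mol higher than the conductor-like model. By charge is meant the IAO charge. The labelled atoms are the ring atoms C4, C7, O1 and C6 as drawn: C4-C7 and O1-C6 break, while C4-C6 and C7-O1 each rise to a double bond. At the transition state the labelled atoms bear 0.19 e more charge, signs aside, than at the reactant end of the path. Take 100 steps computed alike whose labelled atoms bear over 0.10 e more charge, signs aside, at the transition state: acetonitrile in the conductor-like model lowers the barrier in 64 of them, leaves it about the same in 20 and raises it in 16; this step is among the 16 with the higher barrier; in SMD acetonitrile raises this step's barrier.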